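Start with what hangs on the reacting carbons in the step as drawn, `OC/[C:1](=[CH:6]\COC[CH:7]=[CH2:9])[CH:5]=[CH2:8]>>OC[C:1]1=[CH:5][CH2:8][CH2:9][C@@H:7]2COC[C@@H:6]21`. C1 carries a hydroxymethyl group, and C5 beside it carries a hydrogen and the methylene end C8. C6 and C7 each carry a hydrogen and one methylene of an ether link, and that link ties the two halves of the molecule to each other. C9 is the second methylene end.

Reading across the arrow, C6-C7 forms and C8-C9 forms. C1-C5 rises to a double bond. C6-C1 drops to a single bond, C5-C8 drops to a single bond, and C7-C9 drops to a single bond. The product has a six-membered carbon ring fused to a five-membered ring that contains the oxygen of the link, and the hydroxymethyl group is still in place. The step drawn here, read from left to right, is an intramolecular Diels-Alder reaction.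

The calculation located the saddle point and the minima on both sides at B3LYP-D3(BJ)/def2-SVP, and at the saddle point the ring fusion is cis. The other two levels are single points on those structures. How high is the barrier at each of the three levels, and what reaction energy comes with it? How far apart do the numbers lie from level to level?

Energies are given in electronic energy at B3LYP-D3(BJ)/def2-SVP in the gas phase and a barrier is counted from the reactant at its lowest located minimum, unless something else is named. The step faces a barrier of 18.5 kcal/mol at B3LYP-D3(BJ)/def2-SVP in the gas phase, in electronic energy, above the reactant at its lowest located minimum. Reactant and product are linked by a -38.5 kcal/mol reaction energy at B3LYP-D3(BJ)/def2-SVP in the gas phase, in electronic energy, between the reactant and the product, each at its lowest located minimum.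

Now the single points at M06-2X/6-311+G(d,p). Here the step faces a barrier of 22.4 kcal/mol at M06-2X/6-311+G(d,p)//B3LYP-D3(BJ)/def2-SVP in the gas phase, in electronic energy, above the reactant at its lowest located minimum. The step as a whole comes with a -41.4 kcal/mol reaction energy at M06-2X/6-311+G(d,p)//B3LYP-D3(BJ)/def2-SVP in the gas phase, in electronic energy, between the reactant and the product, each at its lowest located minimum. In electronic energy in the gas phase, the change from B3LYP-D3(BJ)/def2-SVP to M06-2X/6-311+G(d,p)//B3LYP-D3(BJ)/def2-SVP raises the barrier, counted from the reactant at its lowest located minimum, by 3.9 kcal/mol.

The remaining level is PBE0-D3(BJ)/def2-SVP. The saddle point now stands at a barrier of 16.6 kcal/mol at PBE0-D3(BJ)/def2-SVP//B3LYP-D3(BJ)/def2-SVP in the gas phase, in electronic energy, above the reactant at its lowest located minimum. The step as a whole comes with a -49.7 kcal/mol reaction energy at PBE0-D3(BJ)/def2-SVP//B3LYP-D3(BJ)/def2-SVP in the gas phase, in electronic energy, between the reactant and the product, each at its lowest located minimum. In electronic energy in the gas phase, the change from B3LYP-D3(BJ)/def2-SVP to PBE0-D3(BJ)/def2-SVP//B3LYP-D3(BJ)/def2-SVP lowers the barrier, counted from the reactant at its lowest located minimum, by 1.9 kcal/mol.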